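The bonds that have to be broken in `C[C@@:7]1(c2ccc(C(F)(F)F)cc2)[CH:1]=[CH:2][CH2:6][S:4]1(=O)=O>>C/[C:7](c1ccc(C(F)(F)F)cc1)=[CH:1]/[CH:2]=[CH2:6].O=[S:4]=O` are C7-S4 and C6-S4, the two links that tie the sulfur atom S4 into the ring of the reactant. The step drawn here, read from left to right, is a cheletropic loss of sulfur dioxide from a 3-sulfolene to a diene. The reactant `C[C@@:7]1(c2ccc(C(F)(F)F)cc2)[CH:1]=[CH:2][CH2:6][S:4]1(=O)=O` is a five-membered ring made of C7, C1, C2, C6 and S4. The sulfur atom carries two oxo oxygen atoms, and no sulfur-oxygen bond is among those that change: S4 leaves with both of them as sulfur dioxide, `O=[S:4]=O`. Two bonds break, and none has to be made between atoms that were apart in the reactant. The four carbons C7, C1, C2 and C6 already stand in an unbroken chain inside the ring, and the diene `C/[C:7](c1ccc(C(F)(F)F)cc1)=[CH:1]/[CH:2]=[CH2:6]` keeps that same chain with S4 gone. What changes along the chain is the order of its bonds. The one double bond of the ring lies between C1 and C2, and the diene has its two double bonds at the outer positions of the chain. C7-C1 rises to a double bond, C2-C6 rises to a double bond, and C1-C2 drops to a single bond.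

The two carbons bound to S4 carry different groups. C7 has no hydrogen: besides S4 and C1 it bears a methyl group and a phenyl ring, and that ring has a trifluoromethyl group para to its point of attachment. C7 is a stereocentre as drawn. C6 is a methylene carbon with two hydrogens, bound only to S4 and C2. C1 and C2, the alkene carbons of the ring, each carry one hydrogen and no other group; C1 stands next to C7, and C2 next to C6. In the diene, C6 is a methylene end. C7 forms the other end of the chain, with its methyl group and its substituted phenyl ring in place, and it is a stereocentre no longer. Across the double bond between C7 and C1, the structure of the diene is drawn with the methyl group trans to C2.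

Energies are electronic, at B3LYP-D3(BJ)/def2-SVP in the gas phase, counted from the minimum at the reactant end of the path; how far a bond has come means the share made of its change in Wiberg bond order between the path's two ends. This step's barrier is 17.8 kcal/mol and its reaction energy -1.2 kcal/mol. The saddle point has C7-S4 at 2.48 Å (bond order 0.25) and C6-S4 at 2.24 Å (bond order 0.38). 58%: so far, on the mean, the two breaking bonds have come at the saddle point; over 408 steps of the class, computed alike, the median is 54%, and the middle eight tenths run from 50% to 58%: this step lies at the upper edge of that span, within a point of its end. Cut in two at their median reaction energy, +1.1 kcal/mol, these steps stand so: the half with the lower reaction energies has its saddle points at a median of 54%, the other half at 55%: within a point of each other: in this class the two halves do not part; this step is of the half with the lower reaction energies. Taken class by class, 87 classes computed alike: the classes' saddle points lie at a median of 27% in the third with the most downhill median reaction energies (-107.9 kcal/mol to -31.5 kcal/mol), 39% in the middle third, 51% in the third at the uphill end (-9.5 kcal/mol to +39.7 kcal/mol); this step's class, at +1.1 kcal/mol, belongs to the last third; for related steps textbooks know this direction, the more downhill the earlier the saddle point, as the Hammond postulate. A next step of this step's class has 4 points to allow for around the class's median: eight of ten or more of its steps keep within that. On the same geometries the more reliable ωB97M-V/def2-TZVP gives this step a barrier of 31.8 kcal/mol and a reaction energy of +10.2 kcal/mol. In electronic energy the step is therefore uphill, not downhill. At ωB97M-V/def2-TZVP the median reaction energy for this step's class would be about +14 kcal/mol in place of +1.1 kcal/mol.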